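`c1c(Cl)ccc(C[N:8](Cc2sc([N+]([O-])=O)cc2)[CH:5]2[CH2:7][CH2:1][N:9]([C:6](=O)[O:4]C(C)(C)C)[CH2:2][CH2:3]2)c1`

The molecule holds a piperidine ring, a benzene ring and a thiophene ring, and each stands apart from the others, joined only through chains of single bonds. The piperidine carbon C5 carries the amine nitrogen N8, and from N8 a methylene bridge runs to each aromatic ring. The benzene ring bears a chlorine opposite its bridge, and the thiophene bears a nitro group on the carbon that lies on the far side of the sulfur from its bridge. The ring nitrogen N9 is bonded to the carbonyl carbon C6, and C6 is bonded through O4 to a tertiary butyl group. The whole structure reads as follows: `c1c(Cl)ccc(C[N:8](Cc2sc([N+]([O-])=O)cc2)[CH:5]2[CH2:7][CH2:1][N:9]([C:6](=O)[O:4]C(C)(C)C)[CH2:2][CH2:3]2)c1`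

The step is a piperidine ring moving out of its chair. The moving atoms run around the ring from C1 through C7, C5, C3 and C2 to N9, with C1 and C2 flanking N9, and C7 and C3 flanking C5. C5 and N9 face each other across the ring, each holding its substituent outside the moving part: the amine arms on C5-N8 and the carbamate on C6-N9. The source of structures and energies is a neural network potential named OrbMol v2.

The drawing leaves several matters open. Does N8 sit axial or equatorial on C5? What shape does the ring take at each end of the step, and how deeply does it pucker along the way? Does N9 stay flat as its ring neighbours move? Does the carbamate stay untwisted about C6-N9 at the transition state?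

In the chair, N8 on C5 is equatorial. A chair stands at the start and a twist-boat at the end. In the chair the ring's puckering amplitude is 0.56 Å, at the transition state 0.62 Å, in the twist-boat 0.76 Å. The angle sum at N9 goes from about 360° in the chair to 360° at the saddle and to about 360° in the twist-boat. At the transition state the twist about C6-N9 (zero when flat) comes to about 0°.

What does the motion cost in energy? Barriers start from the starting form, in gas-phase electronic energy. The ring crosses a 7.2 kcal/mol barrier. The path started from a single initial conformer. The step ends 4.4 kcal/mol above its start. The potential imitates ωB97M-V with def2-TZVPD. The same profile gives 2.8 kcal/mol for the reverse step. The step stops short of the opposite chair, which was not calculated.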